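Notes on this one, for later use. The forecaster's first thought went to this step: `COC(=O)C[C@@:7]1([N+:4](C)(C)[O-:1])CC[CH2:9]1>>COC(=O)C[C:7]1=[CH:9]CC1.C[N:4](C)[OH:1]`.

The step drawn here, read from left to right, is a Cope elimination.

Reading the drawing slowly: C7 sits in a four-membered ring and carries the ester-bearing side chain and the nitrogen N4. That nitrogen has a formal plus charge, two methyl groups and the oxygen O1, which has a formal minus charge. C9 is the ring neighbour of C7 and holds H9. In the drawn change H9-O1 forms, H9-C9 breaks and C7-N4 breaks, and C9-C7 rises to a double bond.

The forecaster reasoned that O1 would reach back over the carbon-nitrogen bond and pick up H9. It pictured the proton transfer and the cleavage of C7-N4 as one cyclic event. The height of the barrier came next, with two things to weigh. The forecaster argued that a double bond inside the four-membered ring would be costly and would push the barrier upward. Against that, the forecaster assumed that a fully substituted C7 would let go of the nitrogen with some relief. The forecaster judged the two against each other and guessed a figure for the barrier.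

The forecaster then turned to the saddle point. The forecaster expected the carbon-nitrogen cleavage to have gone a good way. It expected the hydrogen to stand roughly midway between C9 and O1. It guessed a length for each of these two contacts. The forecaster concluded that bond breaking and bond making would have come equally far and that the transition state would be central.

Now the calculation. Energies are given in electronic energy at B3LYP-D3(BJ)/def2-TZVP//B3LYP-D3(BJ)/def2-SVP in the gas phase and a barrier is counted from the minimum at the reactant end of the path, unless something else is named.

How high is the saddle point? On the geometries optimised at B3LYP-D3(BJ)/def2-SVP, the saddle point's and those of the minima on both sides, the barrier in electronic energy above the minimum at the reactant end of the path in the gas phase comes to 21.4 kcal/mol at B3LYP-D3(BJ)/def2-SVP, 25.0 kcal/mol at B3LYP-D3(BJ)/6-31G(d), 23.1 kcal/mol at PBE0-D3(BJ)/def2-SVP, 29.6 kcal/mol at ωB97X-D/def2-TZVP and 24.2 kcal/mol at B3LYP-D3(BJ)/def2-TZVP. The blind forecast of 29.0 kcal/mol for the barrier in electronic energy above the minimum at the reactant end of the path at B3LYP-D3(BJ)/def2-TZVP//B3LYP-D3(BJ)/def2-SVP in the gas phase turned out 4.8 kcal/mol too high.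

The overall balance of the step comes out as a 0.5 kcal/mol reaction energy at B3LYP-D3(BJ)/def2-TZVP//B3LYP-D3(BJ)/def2-SVP in the gas phase, in electronic energy, between the minima at the two ends of the path.

What about a continuum around the molecule? There are four answers to note. Going from the gas phase to a conductor-like polarizable continuum model of acetonitrile at B3LYP-D3(BJ)/def2-SVP, in electronic energy, raises the barrier, counted from the reactant at its lowest located minimum, by 4.7 kcal/mol. Likewise, going from the gas phase to the SMD (solvation model based on density) continuum model of acetonitrile at B3LYP-D3(BJ)/def2-SVP, in electronic energy, raises the barrier, counted from the reactant at its lowest located minimum, by 3.4 kcal/mol. Next, going from the gas phase to a conductor-like polarizable continuum model of toluene at B3LYP-D3(BJ)/def2-SVP, in electronic energy, raises the barrier, counted from the reactant at its lowest located minimum, by 2.6 kcal/mol. And finally, going from the gas phase to the SMD (solvation model based on density) continuum model of toluene at B3LYP-D3(BJ)/def2-SVP, in electronic energy, raises the barrier, counted from the reactant at its lowest located minimum, by 1.3 kcal/mol.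

On to the geometry, beginning with the bond to nitrogen. The optimised reactant has C7-N4 measuring 1.56 Å at the reactant end of the path, and the saddle point has C7-N4 measuring 2.20 Å at the transition state. The forecast of 2.10 Å for C7-N4 turned out 0.10 Å too short, which counts as a hit.

Then the hydrogen and the carbon it leaves. The optimised reactant has H9-C9 measuring 1.10 Å at the reactant end of the path, and the saddle point has H9-C9 measuring 1.31 Å at the transition state. The oxygen side of the same hydrogen comes in with H9-O1 measuring 1.28 Å. The forecast of 1.30 Å for H9-O1 turned out 0.02 Å too long, which counts as a hit. The product side of the path has H9-O1 measuring 0.97 Å at the product end of the path. One angle rounds off the geometry, and the optimised saddle point has an angle H9-C9-C7-N4 of 5° at the transition state.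

Distances alone leave the electronic side open, so bond orders and charges come next. Charges are IAO charges and bond orders are Wiberg bond orders in the IAO basis, at B3LYP-D3(BJ)/def2-SVP.

With those definitions in hand, the saddle point has H9-O1 with a bond order of 0.40 at the transition state, H9-C9 with a bond order of 0.48 and C7-N4 with a bond order of 0.34. The bond order of H9-C9 at the transition state, 0.48, is larger than that of C7-N4, 0.34. The ring bond that becomes the double bond stands at C9-C7 with a bond order of 1.30 at the transition state.

Charges are worth keeping beside their starting values. For the oxygen, the calculation has a charge of -0.71 e on O1 at the reactant end of the path and a charge of -0.49 e on O1 at the transition state. For the nitrogen, the pair is a charge of 0.27 e on N4 at the reactant end of the path and a charge of 0.09 e on N4 at the transition state. For the migrating hydrogen, the pair is a charge of 0.17 e on H9 at the reactant end of the path and a charge of 0.24 e on H9 at the transition state.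

How far has each bond come? H9-O1 has made 48% of its change in bond order, and H9-C9 has made 49% of its change in bond order. H9-C9 and H9-O1 are about equally far along at the transition state, and along the path H9-C9 and H9-O1 change together. C7-N4 has made 60% of its change in bond order at the transition state. The three forming and breaking bonds have made 52% of their change in bond order on average. The path has a single stage.

On the look of the saddle point: the blind forecast that the transition state would be central holds: the transition state is central.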